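`C/[N:4]=[CH:2]/C.N/[CH:3]=[CH:5]\N`

The bonds to be made, and the bonds to be reduced in order, run between the labelled atoms C2, N4, C3 and C5 of `C/[N:4]=[CH:2]/C.N/[CH:3]=[CH:5]\N>>C[N:4]1[CH:3](N)[CH:5](N)[CH:2]1C`. Sorted by what happens to the bonds, this step stands with steps that start from two molecules, from a public data set, recomputed alike, in which likewise a carbon-carbon bond forms, a carbon-nitrogen bond forms, a carbon-carbon double bond becomes a single bond and a carbon-nitrogen double bond becomes a single bond. In the steps of one class the same bonds change and the same ones share an atom; the members have at most 10 non-hydrogen atoms. C2-C5 forms and N4-C3 forms, each joining one molecule to the other. C5-C3 drops to a single bond, and C2-N4 drops to a single bond. The molecule that supplies C2 and N4 is an imine, neutral as drawn: C2 carries a methyl group and one hydrogen, N4 carries a methyl group, and these two methyl groups are drawn trans across the double bond. The molecule that supplies C3 and C5 is an ethene with an amino group on each carbon. Each of these two carbons also carries one hydrogen, and the two amino groups are drawn cis across the double bond. The product contains a new ring of four atoms, one nitrogen and three carbons. In it, N4 is an amine nitrogen bonded to three carbons, and C3 bears its amino group beside N4. C5 bears its amino group and is now bonded to C2, which bears the methyl group and also stays attached to N4. Both barriers are electronic energies in the gas phase, counted from the separated molecules, on geometries from B3LYP-D3(BJ)/def2-SVP. +2.7 kcal/mol: by so much this step's barrier moves from B3LYP-D3(BJ)/def2-SVP, 47.2 kcal/mol, to ωB97M-V/def2-TZVP, 49.9 kcal/mol. Of its class 85 steps are computed alike: for them that move has a median of +2.7 kcal/mol, and eight of ten lie between +1.2 kcal/mol and +4.6 kcal/mol: this step lies inside that span. For a next step computed alike expect the barrier at ωB97M-V/def2-TZVP within 1.9 kcal/mol of its barrier at B3LYP-D3(BJ)/def2-SVP plus the class's median: it held in eight of ten or more of these steps. With nothing added this step's barriers at B3LYP-D3(BJ)/def2-SVP and at ωB97M-V/def2-TZVP lie 2.7 kcal/mol apart; once the median is added the distance is 0.0 kcal/mol (the sum: 49.9 kcal/mol): within the allowance. This step belongs to the 85 steps counted.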